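`C[c:5]1o[cH:2][c:3](N)[c:6]1C`

Bonds to make and break: C5-C2, C5-C6, C3-C6 and C3-C2, in `C[c:5]1o[cH:2][c:3](N)[c:6]1C>>C[C:5]12O[CH:2]1[C:3](N)=[C:6]2C`. A carbon-carbon bond forms, an aromatic carbon-carbon bond becomes a double bond, two aromatic carbon-carbon bonds become single bonds and two aromatic carbon-oxygen bonds become single bonds: this pattern the step shares with the other members of its class, steps that start from one molecule, all from a public data set, all recomputed alike. The sorting looks at the changing bonds and at which of them share an atom, at nothing beyond in the molecule; the members hold up to 10 non-hydrogen atoms. The reactant is one molecule, a furan with three substituents. Going round its five-membered ring from the oxygen, C5 carries a methyl group, C6 a second methyl group, C3 an amino group, and C2 a hydrogen. C5 and C2 are the two carbons bonded to the ring oxygen, and they have no direct bond to each other in the furan. C5-C2 forms, and it is the one new sigma bond of the step. No bond breaks outright as drawn. C5-C6 drops to a single bond. C3-C2 drops to a single bond. C3-C6 rises to a double bond. The product is bicyclic: a three-membered ring of the oxygen, C5 and C2 shares the new bond with a four-membered carbon ring of C5, C2, C3 and C6. C5 now bears the methyl group, the oxygen, C2 and C6, and C2 bears its hydrogen, the oxygen, C5 and C3. C3 and C6 are the alkene carbons, with the amino group on C3 and the methyl group on C6. Geometries from B3LYP-D3(BJ)/def2-SVP; on them electronic energies in the gas phase, barriers from the minimum at the reactant end of the path. At B3LYP-D3(BJ)/def2-SVP this step's barrier is 93.2 kcal/mol, at ωB97M-V/def2-TZVP 91.2 kcal/mol: a move by -2.0 kcal/mol. That move has a median of -2.3 kcal/mol in its class (61 steps computed alike) and runs from -3.2 kcal/mol to -1.2 kcal/mol in eight of ten: this step lies inside that span. The barrier at ωB97M-V/def2-TZVP of a next step computed alike is estimated by its barrier at B3LYP-D3(BJ)/def2-SVP with the class's median added, give or take 1.1 kcal/mol: eight of ten or more of the counted steps lay inside. Taken as it is, this step's barrier at B3LYP-D3(BJ)/def2-SVP misses the one at ωB97M-V/def2-TZVP by 2.0 kcal/mol; once the median is added the distance is 0.3 kcal/mol (the sum: 90.9 kcal/mol): within the allowance. This step is one of the 61 steps counted.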